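The bonds to be made and changed carry the atom labels of the reaction `CC(=O)[C:6](C)=[N+:4]=[N-:9].Cl[C:2]#[CH:8]>>CC(=O)[C@:6]1(C)[N:4]=[N:9][CH:8]=[C:2]1Cl`. As drawn, from left to right, this step is a 1,3-dipolar cycloaddition of a diazo compound to an alkyne. Two new bonds form, C6-C2 and N9-C8. C6-N4 drops to a single bond, and C2-C8 drops from a triple to a double bond. In the diazo compound `CC(=O)[C:6](C)=[N+:4]=[N-:9]`, C6 bears a methyl group and an acetyl group and is double-bonded to N4, which carries the formal positive charge; N9, at the end of the chain, carries the formal negative charge. In the alkyne `Cl[C:2]#[CH:8]`, C2 bears the chlorine atom and C8 the hydrogen atom. The product `CC(=O)[C@:6]1(C)[N:4]=[N:9][CH:8]=[C:2]1Cl` is a five-membered ring with no formal charges, and its atoms run C6, N4, N9, C8, C2, with double bonds between N4 and N9 and between C8 and C2. C6 now holds four different partners, the methyl group, the acetyl group, N4 and C2, and it is drawn as a stereocentre of one configuration. Every barrier here is an electronic energy at B3LYP-D3(BJ)/def2-SVP; a barrier is counted from the separated molecules; the structures are the gas-phase ones throughout, and a solvent model is laid on them in single-point calculations. This step has a barrier of 12.8 kcal/mol in the gas phase and one of 13.8 kcal/mol in a conductor-like polarizable continuum model of toluene, a shift of +1.0 kcal/mol with the change of medium. In the class as counted, 739 steps, the median shift of the barrier is +1.0 kcal/mol; eight of ten lie between +0.1 kcal/mol and +1.7 kcal/mol; this step is one of the counted; it lies within that span. Where a further step of this class comes in, the barrier in the gas phase plus 1.0 kcal/mol serves as the estimate of the one in the conductor-like model of toluene, the margin being 0.9 kcal/mol, the farthest that the span runs from its median; the margin tells how well the one medium's barrier can stand in for the other's, nothing on the continuum model's accuracy; more than half of the median shift is margin here (0.9 kcal/mol of 1.0 kcal/mol): the direction carries to a further step, the size much less so. For the step at hand, 12.8 kcal/mol plus 1.0 kcal/mol gives 13.8 kcal/mol, the very value computed in the conductor-like model of toluene, to the tenth; had nothing been added, 1.0 kcal/mol would lie between the two.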